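In `CC[C:7]#[N+:6][CH2-:8]` an ethyl group sits on C7, C7 is joined to N6, and N6 is joined to C8, a methylene end with two hydrogens. As drawn, N6 carries the formal positive charge and C8 the formal negative charge, while C7 carries no charge and no hydrogen. In `CO/[CH:4]=[CH:3]/C` a double bond joins C4 and C3. A methoxy group stands on C4 and a methyl group on C3, trans to each other across that double bond, and each of the two carbons keeps one hydrogen. The two ends of the three-atom chain carry different groups, and so do the two carbons of the double bond. Each end of the chain must find a partner among those two carbons, and two pairings exist. Each product is a five-membered ring with one nitrogen and four carbons.

The methoxy-bearing carbon at substituted carbon path is `CC[C:7]#[N+:6][CH2-:8].CO/[CH:4]=[CH:3]/C>>CC[C:7]1=[N:6][CH2:8][C@@H:3](C)[C@@H:4]1OC`. Two bonds form on it, C7-C4 and C8-C3, and C4-C3 drops to a single bond. In its product, `CC[C:7]1=[N:6][CH2:8][C@@H:3](C)[C@@H:4]1OC`, the methoxy group stands on the ring carbon next to C7, the carbon with the ethyl group, and the methyl group stands on the ring carbon next to the methylene carbon C8. The methoxy-bearing carbon at unsubstituted carbon path is `CC[C:7]#[N+:6][CH2-:8].CO/[CH:4]=[CH:3]/C>>CC[C:7]1=[N:6][CH2:8][C@H:4](OC)[C@H:3]1C`. The two bonds that form on it are C7-C3 and C8-C4, and C3-C4 drops to a single bond. In its product, `CC[C:7]1=[N:6][CH2:8][C@H:4](OC)[C@H:3]1C`, the two groups have changed places: the methyl group stands on the ring carbon next to C7 and the methoxy group on the ring carbon next to C8. On both paths C7 and N6 stay joined, drawn with a double bond inside the ring.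

Two questions stay open at this point. How far have the new bonds come at each transition state, and does one bond of a pair stand ahead of the other? How high is the barrier on each path, and does the gap between the two single out one of them?

Progress along a forming bond is read from its bond order, and the bond orders are of Wiberg's kind, in the IAO basis, at B3LYP-D3(BJ)/def2-SVP. Begin with the pairing that links C7 to C4. C7-C4 has covered 26% of the way to its product bond order at the transition state of the methoxy-bearing carbon at substituted carbon path, and C8-C3 has covered 26% of the way to its product bond order. Which of these two bonds has come further? At the transition state of the methoxy-bearing carbon at substituted carbon path, C7-C4 and C8-C3 are about equally far along. Now the pairing that links C7 to C3. C7-C3 has covered 26% of the way to its product bond order at the transition state of the methoxy-bearing carbon at unsubstituted carbon path, and C8-C4 has covered 27% of the way to its product bond order. The same question goes to this pair of bonds. C8-C4 and C7-C3 are about equally far along at the transition state of the methoxy-bearing carbon at unsubstituted carbon path. And where along the way does each saddle point stand? The transition state is early in both paths.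

The question of height needs energies, and here the level is ωB97M-V/def2-TZVP//B3LYP-D3(BJ)/def2-SVP in the gas phase, energies are told in electronic energy and a barrier is measured from the separated molecules, save where something else is named. For the two paths that share these starting molecules, the barrier in electronic energy above the separated molecules at ωB97M-V/def2-TZVP//B3LYP-D3(BJ)/def2-SVP in the gas phase on the methoxy-bearing carbon at unsubstituted carbon path, 11.9 kcal/mol, and that on the methoxy-bearing carbon at substituted carbon path, 11.1 kcal/mol, are about the same. As for the gap itself, the barrier in electronic energy above the separated molecules at ωB97M-V/def2-TZVP//B3LYP-D3(BJ)/def2-SVP in the gas phase of the methoxy-bearing carbon at substituted carbon path and that of the methoxy-bearing carbon at unsubstituted carbon path lie 0.8 kcal/mol apart, which counts as about the same. On the fork set out at the beginning, the methoxy-bearing carbon at substituted carbon path and the methoxy-bearing carbon at unsubstituted carbon path lie too close to name a winner.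

What sets the two transition states apart? Set side by side, the two paths are about the same in the mean share of their change in bond order that the two forming bonds have made and the synchronicity, all at the transition state. What differs between the two paths is the pairing itself: C4 meets C7 on one path and C8 on the other, and C3 meets C8 on one path and C7 on the other. The two rings accordingly carry their groups in different places. For these products, the reaction energy in electronic energy between the separate, relaxed molecules of the two sides at ωB97M-V/def2-TZVP//B3LYP-D3(BJ)/def2-SVP in the gas phase on the methoxy-bearing carbon at unsubstituted carbon path, -74.7 kcal/mol, and that on the methoxy-bearing carbon at substituted carbon path, -74.0 kcal/mol, are about the same. Beside the barriers stands a second pair, and the barrier in electronic energy above the separated molecules at B3LYP-D3(BJ)/def2-SVP in the gas phase on the methoxy-bearing carbon at unsubstituted carbon path, 8.9 kcal/mol, and that on the methoxy-bearing carbon at substituted carbon path, 8.2 kcal/mol, are about the same.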